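The question is how far along its path the saddle point of the step `CC(C)/[N:7]=[C:1](\C)[O:9][c:8]1ccccc1>>CC(C)[N:7]([C:1](C)=[O:9])[c:8]1ccccc1` lies, how that position goes with the reaction energy, and whether this step stands with its class.

The bond to be made is C8-N7 and the bond to be broken is C8-O9: the ring carbon C8 gives up its link to oxygen O9 and takes up a link to nitrogen N7. Beside these two, O9-C1 rises to a double bond and C1-N7 drops to a single bond. The reactant `C/C(=N\C(C)C)Oc1ccccc1` is an imidate, and the product `CC(=O)N(c1ccccc1)C(C)C` is a tertiary amide. The step drawn here, read from left to right, is a Chapman rearrangement.

Reading the reactant atom by atom gives the starting structure. C1 carries a methyl group and stands between two heteroatoms, double-bonded to N7 and single-bonded to O9. N7 carries an isopropyl group, attached through its secondary carbon, and has C1 as its other partner. O9 bridges C1 and C8. C8 is a carbon of a phenyl ring, and the remaining ring carbons carry hydrogen alone, so the ring bears O9 as its single substituent.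

The product joins the same atoms in another way. N7 now holds three carbons: C1, C8 and the secondary carbon of the isopropyl group. C1 keeps its methyl group and its link to N7, and it is double-bonded to O9, which has become a carbonyl oxygen with no second partner. C8 holds N7 in the place where it held O9, and the phenyl ring is otherwise unchanged as drawn.

One molecule goes in and one comes out, and the two are isomers. The isopropyl group stays on N7 and the methyl group stays on C1 on both sides of the arrow. C1 stays bonded to both N7 and O9 on both sides as well. The group that moves is the phenyl ring, carried from O9 to N7 with C8 as its point of attachment, and the four atoms C1, N7, O9 and C8 are the reacting atoms of the step.

How far a bond has come means the share that it has made of its change in Wiberg bond order between the path's two ends; energies are electronic, at B3LYP-D3(BJ)/def2-SVP, in the gas phase, counted from the minimum at the reactant end of the path. The step has a barrier of 40.7 kcal/mol and a reaction energy of -16.8 kcal/mol. At the saddle point C8-N7 measures 1.83 Å (bond order 0.51) and C8-O9 measures 1.71 Å (bond order 0.57). At the saddle point the two forming and breaking bonds have come 47% of their way on the mean; its class, 126 steps computed alike, has a median of 46%, with eight of ten from 45% to 47%: this step lies at the upper edge of that span, within a point of its end. Cut in two at their median reaction energy, -18.7 kcal/mol, these steps stand so: the more downhill half has its saddle points at a median of 46%, the other half at 46%: within a point of each other: in this class the two halves do not part; this step is of the less downhill half. Three classes computed alike, in the order of their median reaction energies, each with that median and with the median of how far the bonds have come at its saddle points: 249 steps of the kind a 1,3-dipolar cycloaddition of a diazo compound to an alkyne: -44.3 kcal/mol, 26%; this step's own class, 126 steps: -18.7 kcal/mol, 46%; 330 steps of the kind a four-electron ring opening of a 1-azetine: -6.0 kcal/mol, 47%. In this step's class the bonds have come within one point of the class's median in eight of ten or more of the steps: so much to allow for on a next step of the class.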